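A: Start with the four-membered ring of `C[C:8]1=[CH:9][C:1](=O)[C@@:5]1(C)c1cccnc1`. C1 is the carbonyl carbon, C9 beside it bears one hydrogen, C8 bears a methyl group, and C5 bears a methyl group and a pyridyl group.

B: And the change as drawn?

A: Written out, the step is `C[C:8]1=[CH:9][C:1](=O)[C@@:5]1(C)c1cccnc1>>C/[C:8]([CH:9]=[C:1]=O)=[C:5](\C)c1cccnc1`. C1-C5 breaks, C1-C9 rises to a double bond, C8-C5 rises to a double bond, and C9-C8 drops to a single bond.

A: The step drawn here, read from left to right, is an electrocyclic ring opening of a cyclobutenone to a vinylketene.

B: What would one expect from the structures alone?

A: The forecaster reasoned that opening the four-membered ring should release energy. It expected the pyridyl group to conjugate with the new C5-C8 double bond in the product. The forecaster judged that the ketene would cap that gain. It concluded that the opening should be downhill overall. For the climb, the pyridyl group was expected to conjugate with the developing double bond at the saddle point. The methyl groups on C5 and C8 should push toward opening. The forecaster concluded that both effects would lower the barrier.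

B: How high is the climb?

A: Unless something else is named, an energy here is an electronic energy at ωB97M-V/def2-TZVP on geometries from B3LYP-D3(BJ)/def2-SVP in the gas phase, and a barrier is counted from the minimum at the reactant end of the path. The calculation finds a 30.0 kcal/mol barrier in electronic energy above the minimum at the reactant end of the path at ωB97M-V/def2-TZVP//B3LYP-D3(BJ)/def2-SVP in the gas phase. The blind forecast of 26.0 kcal/mol for the barrier in electronic energy above the minimum at the reactant end of the path at ωB97M-V/def2-TZVP//B3LYP-D3(BJ)/def2-SVP in the gas phase lies 4.0 kcal/mol under the calculated value.

B: Take the same saddle point through the other kinds of energy.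

A: With zero-point energy the figure is a 27.9 kcal/mol barrier in electronic energy with zero-point energy above the minimum at the reactant end of the path at ωB97M-V/def2-TZVP//B3LYP-D3(BJ)/def2-SVP in the gas phase. Enthalpy brings a 28.1 kcal/mol barrier in enthalpy above the minimum at the reactant end of the path at ωB97M-V/def2-TZVP//B3LYP-D3(BJ)/def2-SVP in the gas phase. The harmonic free energy comes to a 27.6 kcal/mol barrier in free energy (harmonic, 1 atm) above the minimum at the reactant end of the path at ωB97M-V/def2-TZVP//B3LYP-D3(BJ)/def2-SVP in the gas phase, and the treatment of low modes gives a 27.6 kcal/mol barrier in free energy (low modes after Grimme, 1 atm) above the minimum at the reactant end of the path at ωB97M-V/def2-TZVP//B3LYP-D3(BJ)/def2-SVP in the gas phase.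

B: What does the standard state fix?

A: A standard state fixes the concentration at which each dissolved species is counted in its free energy. Under the molar convention the harmonic treatment has a 27.6 kcal/mol barrier in free energy (harmonic, 1 M) above the minimum at the reactant end of the path at ωB97M-V/def2-TZVP//B3LYP-D3(BJ)/def2-SVP in the gas phase, and the treatment of low modes has a 27.6 kcal/mol barrier in free energy (low modes after Grimme, 1 M) above the minimum at the reactant end of the path at ωB97M-V/def2-TZVP//B3LYP-D3(BJ)/def2-SVP in the gas phase.

B: Now keep the geometries and change the method.

A: On the geometries optimised at B3LYP-D3(BJ)/def2-SVP, the saddle point's and those of the minima on both sides, the barrier in electronic energy above the minimum at the reactant end of the path in the gas phase comes to 25.7 kcal/mol at B3LYP-D3(BJ)/def2-SVP, 26.4 kcal/mol at B3LYP/6-31G(d), 28.7 kcal/mol at M06-2X/def2-TZVP, 27.1 kcal/mol at PBE0-D3(BJ)/def2-TZVP and 30.0 kcal/mol at ωB97M-V/def2-TZVP.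

B: And set beside the geometry's own method?

A: Take them one at a time. Set against B3LYP-D3(BJ)/def2-SVP, M06-2X/def2-TZVP//B3LYP-D3(BJ)/def2-SVP raises the barrier, counted from the minimum at the reactant end of the path, by 3.0 kcal/mol, both in electronic energy in the gas phase. Next, set against B3LYP-D3(BJ)/def2-SVP, PBE0-D3(BJ)/def2-TZVP//B3LYP-D3(BJ)/def2-SVP raises the barrier, counted from the minimum at the reactant end of the path, by 1.5 kcal/mol, both in electronic energy in the gas phase. Then, set against B3LYP-D3(BJ)/def2-SVP, B3LYP/6-31G(d)//B3LYP-D3(BJ)/def2-SVP moves the barrier, counted from the minimum at the reactant end of the path, by 0.7 kcal/mol, which counts as about the same, both in electronic energy in the gas phase.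

B: Does a continuum around the molecule enter?

A: Three treatments are on hand. Going from the gas phase to the SMD (solvation model based on density) continuum model of acetonitrile at B3LYP-D3(BJ)/def2-SVP, in electronic energy, raises the barrier, counted from the minimum at the reactant end of the path, by 1.1 kcal/mol. Next, going from the gas phase to a conductor-like polarizable continuum model of toluene at B3LYP-D3(BJ)/def2-SVP, in electronic energy, moves the barrier, counted from the minimum at the reactant end of the path, by 0.6 kcal/mol, which counts as about the same. Then, going from the gas phase to the SMD (solvation model based on density) continuum model of toluene at B3LYP-D3(BJ)/def2-SVP, in electronic energy, moves the barrier, counted from the minimum at the reactant end of the path, by 0.8 kcal/mol, which counts as about the same.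

B: Where does the step lead?

A: The opening ends on a reaction energy in electronic energy between the minima at the two ends of the path at B3LYP-D3(BJ)/def2-SVP in the gas phase that comes to -1.1 kcal/mol. The calculation also gives a reaction energy in electronic energy between the minima at the two ends of the path at ωB97M-V/def2-TZVP//B3LYP-D3(BJ)/def2-SVP in the gas phase that comes to 1.6 kcal/mol. The blind forecast of -6.0 kcal/mol for the reaction energy in electronic energy between the minima at the two ends of the path at ωB97M-V/def2-TZVP//B3LYP-D3(BJ)/def2-SVP in the gas phase lies 7.6 kcal/mol under the calculated value.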